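In `C[C:9]1=[C:3](c2ccoc2)[CH2:7]S[CH2:1]1>>C[c:9]1[c:3](-c2ccoc2)[cH:7]s[cH:1]1.[H][H]`, H7-H1 forms, while H7-C7 and C1-H1 break. A hydrogen molecule leaves, taking H7 from C7 and H1 from C1. The starting ring has five members: four carbons and one sulfur. C7 and C1 are the carbons bonded to the sulfur, and C3 and C9 are the doubly bonded pair between them. In the product ring, C7-C3 and C9-C1 gain double-bond character, and C3-C9 drops to a single bond. Every member of the series undergoes this change as drawn, and C9 carries a methyl group in each.

What varies is the group on C3. That group stands one bond from C7, the carbon that gives up H7, and two bonds from C1, the carbon that gives up H1. The drawn structures sort the twelve groups by the atom attached to the ring. Six attach through a carbon of an unsaturated ring: 3-cyanophenyl, 4-nitrophenyl, 3-fluorophenyl, 2-fluorophenyl, 4-chlorophenyl and 3-furyl. Four attach through a saturated carbon: cyclobutyl, tert-butyl, isobutyl and benzyl. Two attach through an atom other than carbon: chlorine in the chloro member, `CC1=C(Cl)CSC1`, and oxygen in the trimethylsiloxy member, `CC1=C(O[Si](C)(C)C)CSC1`.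

Three questions are open. How high is the climb to the transition state in each member? How far have the bonds come at that point, and how do the charges compare? Which other quantity changes from member to member along with the barrier?

The setting, unless another is named: electronic energy, ωB97M-V/def2-TZVP//B3LYP-D3(BJ)/def2-SVP, the gas phase, with a barrier measured from the reactant at its lowest located minimum. The lowest barrier in electronic energy above the reactant at its lowest located minimum at ωB97M-V/def2-TZVP//B3LYP-D3(BJ)/def2-SVP in the gas phase in the series is 61.4 kcal/mol, for the tert-butyl member. In the same calculation, the highest barriers in electronic energy above the reactant at its lowest located minimum at ωB97M-V/def2-TZVP//B3LYP-D3(BJ)/def2-SVP in the gas phase in the series are about the same: 65.3 kcal/mol for the chloro member and 64.9 kcal/mol for the trimethylsiloxy member. The series spans a range of 3.9 kcal/mol between the lowest and the highest value of the barrier in electronic energy above the reactant at its lowest located minimum at ωB97M-V/def2-TZVP//B3LYP-D3(BJ)/def2-SVP in the gas phase in the series.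

The members between can be read in pairs. Among the phenyl groups, the barrier in electronic energy above the reactant at its lowest located minimum at ωB97M-V/def2-TZVP//B3LYP-D3(BJ)/def2-SVP in the gas phase for the 3-cyanophenyl member, 62.8 kcal/mol, and that for the 4-nitrophenyl member, 62.6 kcal/mol, are about the same. The two fluorine-bearing rings form another pair, and here the barrier in electronic energy above the reactant at its lowest located minimum at ωB97M-V/def2-TZVP//B3LYP-D3(BJ)/def2-SVP in the gas phase for the 3-fluorophenyl member, 62.8 kcal/mol, and that for the 2-fluorophenyl member, 63.5 kcal/mol, are about the same. One pair crosses from one set to another: the barrier in electronic energy above the reactant at its lowest located minimum at ωB97M-V/def2-TZVP//B3LYP-D3(BJ)/def2-SVP in the gas phase for the 4-chlorophenyl member, 62.8 kcal/mol, and that for the benzyl member, 63.5 kcal/mol, are about the same. The calculation assigns a barrier of 63.3 kcal/mol in electronic energy above the reactant at its lowest located minimum at ωB97M-V/def2-TZVP//B3LYP-D3(BJ)/def2-SVP in the gas phase for the 3-furyl member. The saturated groups still open come next, beginning with a barrier of 63.4 kcal/mol in electronic energy above the reactant at its lowest located minimum at ωB97M-V/def2-TZVP//B3LYP-D3(BJ)/def2-SVP in the gas phase for the cyclobutyl member. The remaining one brings a barrier of 63.7 kcal/mol in electronic energy above the reactant at its lowest located minimum at ωB97M-V/def2-TZVP//B3LYP-D3(BJ)/def2-SVP in the gas phase for the isobutyl member.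

How far have the three drawn bonds come at the saddle point? By bond order is meant the Wiberg bond order in the IAO basis, by charge the IAO charge, at B3LYP-D3(BJ)/def2-SVP. The transition state is central in all twelve members. Taking the tert-butyl group as one case, H7-H1 stands at 44% of its change in bond order at the transition state of the tert-butyl member, H7-C7 stands at 52% of its change in bond order, and C1-H1 stands at 51% of its change in bond order. H7-C7 and C1-H1 are about equally far along at the transition state of the tert-butyl member. The optimised structure has 1.04 Å for H7-H1 and 1.53 Å for C1-H1 at the transition state of the tert-butyl member. Turning to chlorine, C1-H1 and H7-C7 are about equally far along at the transition state of the chloro member. Its saddle point has 1.03 Å for H7-H1 and 1.55 Å for C1-H1 at the transition state of the chloro member.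

What do the charges look like at the atoms near the group? C3 bears the group itself. With oxygen attached there, the calculation has a charge of 0.18 e on C3 at the reactant end of the path for the trimethylsiloxy member. With chlorine attached, it has a charge of -0.03 e on C3 at the reactant end of the path for the chloro member. Two of the saturated groups show a charge of 0.00 e on C3 at the reactant end of the path for the benzyl member and a charge of -0.01 e on C3 at the reactant end of the path for the tert-butyl member. Across the series the barrier in electronic energy above the reactant at its lowest located minimum at ωB97M-V/def2-TZVP//B3LYP-D3(BJ)/def2-SVP in the gas phase shows no usable straight-line relation with the charge on C3 at the reactant end of the path. C7 stands next to the group, and in rising order of the charge on C7 at the transition state: the trimethylsiloxy member, -0.32 e; the chloro member, -0.28 e, and the cyclobutyl member, -0.28 e, and the tert-butyl member, -0.28 e, and the 2-fluorophenyl member, -0.27 e, and the 3-cyanophenyl member, -0.27 e, and the 3-fluorophenyl member, -0.27 e, and the 3-furyl member, -0.27 e, and the 4-chlorophenyl member, -0.27 e, and the 4-nitrophenyl member, -0.27 e, and the benzyl member, -0.27 e, and the isobutyl member, -0.27 e, about the same.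

One quantity remains: the energy of the whole reaction, from the ring with its two methylene carbons to the product ring and the hydrogen molecule. The calculation places a reaction energy of 14.3 kcal/mol in electronic energy between the separate, relaxed molecules of the two sides at ωB97M-V/def2-TZVP//B3LYP-D3(BJ)/def2-SVP in the gas phase for the tert-butyl member. The two groups attached through an atom other than carbon carry a reaction energy of 18.2 kcal/mol in electronic energy between the separate, relaxed molecules of the two sides at ωB97M-V/def2-TZVP//B3LYP-D3(BJ)/def2-SVP in the gas phase for the chloro member and a reaction energy of 18.0 kcal/mol in electronic energy between the separate, relaxed molecules of the two sides at ωB97M-V/def2-TZVP//B3LYP-D3(BJ)/def2-SVP in the gas phase for the trimethylsiloxy member. The cyclobutyl ring comes with a reaction energy of 15.7 kcal/mol in electronic energy between the separate, relaxed molecules of the two sides at ωB97M-V/def2-TZVP//B3LYP-D3(BJ)/def2-SVP in the gas phase for the cyclobutyl member. Among the unsaturated rings there is a reaction energy of 16.4 kcal/mol in electronic energy between the separate, relaxed molecules of the two sides at ωB97M-V/def2-TZVP//B3LYP-D3(BJ)/def2-SVP in the gas phase for the 3-cyanophenyl member, and beside it a reaction energy of 16.7 kcal/mol in electronic energy between the separate, relaxed molecules of the two sides at ωB97M-V/def2-TZVP//B3LYP-D3(BJ)/def2-SVP in the gas phase for the 3-furyl member. The benzyl group brings a reaction energy of 16.2 kcal/mol in electronic energy between the separate, relaxed molecules of the two sides at ωB97M-V/def2-TZVP//B3LYP-D3(BJ)/def2-SVP in the gas phase for the benzyl member. Does the reaction energy go along with the barrier here?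

Among the twelve members, in every pair that differs in both, the lower barrier in electronic energy above the reactant at its lowest located minimum at ωB97M-V/def2-TZVP//B3LYP-D3(BJ)/def2-SVP in the gas phase goes with the lower reaction energy between the separate, relaxed molecules of the two sides; in one further pair the barrier differs though the reaction energy does not.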